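`C[Si](C)(C)[N:1]=[N+:2]=[N-:9].C1[CH:4]=[CH:8]1`

The ring in which the bonds change has five atoms: N1, N2 and N9 of the azide, and C4 and C8 of the alkene. The azide is trimethylsilyl azide, `C[Si](C)(C)[N:1]=[N+:2]=[N-:9]`, a chain of three nitrogen atoms on a silicon atom. N1 is bonded to the silicon, which also carries three methyl groups. N2, in the middle of the chain, bears a formal positive charge, and the terminal N9 bears a formal negative charge. Among the three nitrogen atoms, N1 alone bears a substituent. The other molecule is cyclopropene, `[CH:8]1=[CH:4]C1`, a ring of three carbon atoms with one double bond and one methylene group. The carbons of that double bond are C4 and C8. Each of them bears one hydrogen atom, and each is bonded to the unlabelled methylene carbon.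

The whole change is written `C[Si](C)(C)[N:1]=[N+:2]=[N-:9].C1[CH:4]=[CH:8]1>>C[Si](C)(C)[N:1]1[N:2]=[N:9][C@@H:8]2C[C@H:4]12`. Two bonds form: the new bond N1-C4 joins the silicon-bearing end of the azide to one alkene carbon, and the new bond N9-C8 joins the terminal nitrogen to the other. N1-N2 drops to a single bond, and C4-C8 drops to a single bond. N2-N9 is drawn as a double bond on both sides of the arrow, and the formal charges on N2 and N9 are absent from the product.

The product, `C[Si](C)(C)[N:1]1[N:2]=[N:9][C@@H:8]2C[C@@H:4]21`, is bicyclic: a five-membered ring with three nitrogen atoms in a row shares one carbon-carbon bond with a three-membered ring. The trimethylsilyl group stays on N1, whose three neighbours are now silicon, N2 and C4. N9 has two neighbours, N2 and C8. The methylene group remains bonded to C4 and C8, and each of these two carbons keeps its hydrogen atom and is a stereocentre at the ring fusion.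

For this reaction's class there is a card, counted over 52 reactions that we computed ourselves; as drawn, each is a 1,3-dipolar cycloaddition of an azide to an alkene, and each has a path that joins its two ends; all of them pair an azide with a cyclopropene. The level is ωB97M-V/def2-TZVP//B3LYP-D3(BJ)/def2-SVP in the gas phase, the energies are electronic, and a barrier counts from the separated molecules. The card's median barrier is 14.8 kcal/mol, and eight of ten of its barriers lie between 13.7 kcal/mol and 15.8 kcal/mol. With each member left out in turn, the median of the others misses its barrier by 0.9 kcal/mol on the mean and comes within two kcal/mol for 90% of them. The card's estimate for this reaction, made without it, comes to 14.7 kcal/mol. Computed for this reaction itself, the barrier is 15.9 kcal/mol. Against the card's middle eight tenths this barrier lies at the span's upper edge. The estimate came out 1.2 kcal/mol too low, a miss about as large as the card's mean error of 0.9 kcal/mol. At the saddle point, N1-C4: between 2.21 Å and 2.31 Å in eight of ten of the card's reactions, 2.25 Å by the card's estimate, 2.17 Å in the calculation; N9-C8: between 2.19 Å and 2.26 Å in eight of ten of the card's reactions, 2.23 Å by the card's estimate, 2.22 Å in the calculation. The saddle point is early, judged by how far the bond changes have come.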